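Which bonds change when the bridged ketone in `COC(=O)[C:6]1=[C:9](Cl)[C@@H:5]2CC[C@H:8]1[C:4]2=[O:3]>>COC(=O)[C:6]1=[CH:8]CC[CH:5]=[C:9]1Cl.[C-:4]#[O+:3]` gives up its carbonyl bridge, and how high is the barrier of that step?

Two bonds have to break, C5-C4 and C8-C4, and no new connection between two atoms has to be made. The other changes are changes of order. C5-C9 rises to a double bond and C6-C8 rises to a double bond, while C9-C6 drops to a single bond. C4-O3 is drawn as a double bond in the ketone and as a triple bond in carbon monoxide.

Now the skeleton. The reactant holds a six-membered ring of C5, C9, C6, C8 and two methylene carbons. C4 spans that ring as a one-atom bridge between C5 and C8, and it carries O3. C5 and C8 are the bridgeheads, each with one hydrogen and each a stereocentre as drawn. The ester group stands on C6 and the chlorine on C9, so the two bridgeheads differ: C5 is joined to the chlorine-bearing carbon, C8 to the ester-bearing carbon. The drawn structures can be balanced by electron pairs. Three pairs take part in the carbon skeleton, those of C5-C4, C8-C4 and the second bond of C9-C6, and they end as the second bonds of C5-C9 and C6-C8 and as the lone pair on C4; in addition, a lone pair on O3 becomes the third bond of C4-O3. Once C4 and O3 have left, one molecule has become two: carbon monoxide and the six-membered ring, which keeps its ester group and its chlorine and now has two double bonds joined through C9-C6. Neither C5 nor C8 is a stereocentre in that ring.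

No structure was relaxed in a solvent: each number there rests on single points at the gas-phase geometries and is set against the gas phase; energies are electronic, at B3LYP-D3(BJ)/def2-SVP, the barrier counted from the minimum at the reactant end of the path; 0.5 kcal/mol or less counts as about the same. The calculation finds a barrier of 35.3 kcal/mol in the gas phase. In acetonitrile the conductor-like model raises the barrier by 1.2 kcal/mol and SMD raises it by 2.3 kcal/mol. In toluene the conductor-like model raises the barrier by 0.7 kcal/mol and SMD raises it by 1.9 kcal/mol. Between the two solvents in the conductor-like model the barrier differs by 0.5 kcal/mol, which counts as about the same. By charge is meant the IAO charge. The labelled atoms are C4 and O3 of the carbonyl bridge, the bridgeheads C5 and C8, and the ring carbons C6 and C9, and the bonds that change at them are C5-C4 and C8-C4, which break, and C5-C9, C6-C8, C9-C6 and C4-O3, whose orders change. Signs aside, the labelled atoms bear 0.42 e less charge at the transition state than at the reactant end of the path. Of every 100 steps computed alike whose labelled atoms bear over 0.10 e less charge, signs aside, at the transition state, acetonitrile in the conductor-like model lowers the barrier in 31, leaves it about the same in 35 and raises it in 34: this step is one of the 34 with the higher barrier; in SMD acetonitrile raises this step's barrier.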